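The step `COC(=O)O[C:1]1=[C:9](OC)[CH2:2][C:6](=O)[O:8][CH2:3]1>>COC(=O)O[C:1]([C:9](OC)=[CH2:2])=[CH2:3].O=[C:6]=[O:8]` asks for two bonds to break, C2-C6 and C3-O8, and for no new bond to form. Every other change is a change of bond order. The reactant `COC(=O)O[C:1]1=[C:9](OC)[CH2:2][C:6](=O)[O:8][CH2:3]1` is a six-membered ring of five carbons and one oxygen, and read round the ring its atoms are C1, C9, C2, C6, O8 and C3. C1 and C9 share the one carbon-carbon double bond of the ring. C1 bears the oxygen of the methyl carbonate group, and C9 bears a methoxy group. C6 is the carbonyl carbon of a cyclic ester, and O8 is the ring oxygen of that ester, joined to the methylene carbon C3. C2 is the other methylene carbon, set between C9 and C6.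

Cutting C2-C6 and C3-O8 takes C6, O8 and the carbonyl oxygen on C6 out of the ring as one fragment, carbon dioxide, `O=[C:6]=[O:8]`. In that fragment O8-C6 rises to a double bond, so C6 ends with two double bonds to oxygen. What stays behind is an open chain of four carbons, C3, C1, C9 and C2, and this chain is the diene `[CH2:2]=[C:9](OC)[C:1](=[CH2:3])OC(=O)OC`. At its two ends C1-C3 rises to a double bond and C2-C9 rises to a double bond, while C9-C1 drops to a single bond. The methyl carbonate group and the methoxy group stay on C1 and C9, the two inner carbons of the diene. Each of the six ring bonds therefore changes in this one step. How high is the saddle point of that step?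

Each number in a solvent rests on single points at the gas-phase geometries, in electronic energy at B3LYP-D3(BJ)/def2-SVP, and is set against the gas phase; the barrier is counted from the minimum at the reactant end of the path; up to 0.5 kcal/mol counts as about the same. The calculation gives a barrier of 31.1 kcal/mol in the gas phase. For acetonitrile, the conductor-like model lowers the barrier by 5.5 kcal/mol; SMD lowers it by 4.7 kcal/mol. For toluene, the conductor-like model lowers the barrier by 2.9 kcal/mol; SMD lowers it by 1.9 kcal/mol. Acetonitrile leaves the barrier 2.6 kcal/mol below where toluene leaves it, both in the conductor-like model. Charges are IAO charges. The labelled atoms are the six ring atoms of the reactant as drawn, C1, C9, C2, C6, O8 and C3, and the bonds that change at them are C2-C6 and C3-O8, which break, C2-C9, C1-C3 and O8-C6, which rise to double bonds, and C9-C1, which drops to a single bond. At the transition state the labelled atoms bear 0.35 e more charge, signs aside, than at the reactant end of the path. In every 100 steps computed alike whose labelled atoms bear over 0.10 e more charge, signs aside, at the transition state, acetonitrile in the conductor-like model lowers the barrier in 64, raises it in 16 and leaves it about the same in 20: this step belongs to the 64 with the lower barrier; in SMD acetonitrile lowers this step's barrier.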